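`C[C:1](=[O:4])[NH2:3].C[CH:9]=[CH2:7]`

Six atoms make up the ring in which the bonds change at the saddle point: C1, O4, C7, C9, H3 and N3. The partners are acetamide, `C[C:1](=[O:4])[NH2:3]`, and propene, `C[CH:9]=[CH2:7]`, and the whole event is `C[C:1](=[O:4])[NH2:3].C[CH:9]=[CH2:7]>>[H]/[N:3]=[C:1](/C)[O:4][CH2:7][CH2:9]C`.

Read it off the drawings. The carbonyl oxygen O4 reaches for the terminal methylene carbon C7 of the alkene, and O4-C7 forms. The nitrogen hands its hydrogen across the ring to the inner alkene carbon, where C9-H3 forms. On the amide side N3-H3 breaks. Within the amide C1-N3 rises to a double bond, while C1-O4 drops to a single bond. In the alkene C9-C7 drops to a single bond. What comes out is `[H]/N=C(/C)OCCC`, a propyl group on oxygen next to a carbon-nitrogen double bond.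

The saddle point, and the minima on both sides of it, were optimised at B3LYP-D3(BJ)/def2-SVP. Every other level named below is a single point on those geometries.

Two questions are open for anyone who reads a barrier in a paper. How high is the climb out of two closed-shell molecules that must give up a double bond and move a hydrogen in the same step? And how different is the number when another level is applied to these same structures?

A convention comes ahead of any number: energies are given in electronic energy at B3LYP-D3(BJ)/def2-SVP in the gas phase, unless something else is named, and a barrier is counted from the separated molecules. For this hydrogen shuttle the geometry's own level gives a barrier in electronic energy above the separated molecules at B3LYP-D3(BJ)/def2-SVP in the gas phase that comes to 46.7 kcal/mol. With the dispersion term left out there is a barrier in electronic energy above the separated molecules at B3LYP/def2-SVP//B3LYP-D3(BJ)/def2-SVP in the gas phase that comes to 52.4 kcal/mol. Next in line stands a barrier in electronic energy above the separated molecules at M06-2X/def2-TZVP//B3LYP-D3(BJ)/def2-SVP in the gas phase that comes to 53.3 kcal/mol. The remaining single point yields a barrier in electronic energy above the separated molecules at ωB97M-V/def2-TZVP//B3LYP-D3(BJ)/def2-SVP in the gas phase that comes to 52.7 kcal/mol.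

Now the differences, in the same order of levels. For the dispersion term, at B3LYP-D3(BJ)/def2-SVP, in electronic energy, the D3(BJ) dispersion term lowers the barrier, counted from the separated molecules, by 5.7 kcal/mol. Set against B3LYP-D3(BJ)/def2-SVP, M06-2X/def2-TZVP//B3LYP-D3(BJ)/def2-SVP raises the barrier, counted from the separated molecules, by 6.6 kcal/mol, both in electronic energy in the gas phase. Set against B3LYP-D3(BJ)/def2-SVP, ωB97M-V/def2-TZVP//B3LYP-D3(BJ)/def2-SVP raises the barrier, counted from the separated molecules, by 6.1 kcal/mol, both in electronic energy in the gas phase.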